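In `C[C:7](C)=[CH2:2].N[NH:8][CH3:9]>>C[CH:7](C)[CH3:2].N[N:8]=[CH2:9]`, C7-H9 and C2-H8 have to be made, and H9-C9 and H8-N8 have to be broken. A class here gathers steps in which the same bonds change; in this step two carbon-hydrogen bonds form, a carbon-hydrogen bond breaks, a hydrogen-nitrogen bond breaks, a carbon-nitrogen single bond becomes a double bond and a carbon-carbon double bond becomes a single bond; its fellow members are steps that start from two molecules, from a public data set, recomputed here. For the class it counts which bonds change and which of them share an atom, nothing else in the molecules; no member has more than 10 non-hydrogen atoms.

One partner is isobutene, `C[C:7](C)=[CH2:2]`. Its C7 is the alkene carbon that bears two methyl groups, and its C2 is the terminal methylene carbon, with two hydrogens of its own. The other partner is methylhydrazine, `N[NH:8][CH3:9]`. Its N8 carries three substituents: the amino group, the hydrogen H8 and the methyl carbon C9, which holds H9 and two further hydrogens. Both transferred hydrogens come from one bonded pair of atoms, N8 and C9, and both are received by the other bonded pair, C7 and C2: H9 passes between the two carbons C9 and C7, and H8 passes from nitrogen N8 to carbon C2. C9-N8 rises to a double bond, and C7-C2 drops to a single bond. At the saddle point the reacting atoms form a ring of six atoms: C7, H9, C9, N8, H8 and C2. New in isobutane, `C[CH:7](C)[CH3:2]`, are the former H9 on C7 and the former H8 on C2; C7 now bears three methyl groups and one hydrogen, and C2 is one of those methyl groups. New in formaldehyde hydrazone, `[CH2:9]=[N:8]N`, is the double bond C9-N8; C9 is now a methylene carbon, and N8 bears the amino group and no hydrogen.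

Measured from the separated molecules, the two barriers share one level, B3LYP-D3(BJ)/def2-SVP, which also gave geometries and harmonic frequencies; each gas counts as ideal, 1 atm, 298.15 K; in this class two molecules meet at the saddle point. The Gibbs free energy of activation is the electronic barrier plus the changes in zero-point energy and thermal enthalpy, plus the entropy term, which is minus the temperature times the change in entropy. For this step the calculation gives 32.8 kcal/mol in electronic energy and 41.5 kcal/mol in free energy: its correction is +8.7 kcal/mol. Taken alone the entropy term amounts to +12.6 kcal/mol; joining two freely moving molecules into one unit at the saddle point trades translation and rotation for vibration. Among 51 steps of this class the correction runs from +7.5 kcal/mol to +9.2 kcal/mol in four cases of five, with +8.4 kcal/mol as its median; the step told here lies inside that range. On a further step of the class add 8.4 kcal/mol to the electronic barrier and keep a margin of 0.9 kcal/mol: that held in at least four of five counted steps. Checked on this step itself: 41.2 kcal/mol from the rule, 41.5 kcal/mol from the calculation, a distance of 0.3 kcal/mol, inside the margin. On the same geometries the more reliable ωB97M-V/def2-TZVP gives this step an electronic barrier of 44.5 kcal/mol.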